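`COC(=O)C[N+:1]([BH3-:7])=[CH2:3]`

A methylene links N1 to a methyl ester group in the step drawn as `COC(=O)C[N+:1]([BH3-:7])=[CH2:3]>>COC(=O)C[N:1]([BH2:7])[CH3:3]`. The step drawn here, read from left to right, is a hydride shift from boron to carbon in the Lewis adduct of a borane and an imine. The step starts from the Lewis adduct of the borane and the imine, and the B-N bond stays; the saddle point and the path are computed here for that adduct alone, in the gas phase.

On the left stands one molecule, `[BH3-:7][N+:1](=[CH2:3])CC(=O)OC`. Its nitrogen N1 carries a formal plus charge and its boron B7 a formal minus charge. C3 is a methylene end, double-bonded to N1, and B7 holds three hydrogens, H7 among them. On the right stands one neutral molecule as well, `[BH2:7][N:1]([CH3:3])CC(=O)OC`. Reading across, the new bond on the product side is H7-C3, which turns the methylene end at C3 into a methyl group on N1. B7-H7 is gone, leaving B7 with two hydrogens. C3-N1 drops to a single bond. Counting the bonds as drawn, B7 goes from four to three and N1 goes from four to three, and the formal plus and minus charges are both gone from the product.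

The class is one in which one molecule becomes another; energies, geometries and harmonic frequencies alike come from B3LYP-D3(BJ)/def2-SVP, gas phase; a reaction energy here is the product side's energy less the reactant side's, taken between the reactant and the product, each at its lowest located minimum. This step's reaction energy is -31.8 kcal/mol in electronic energy and -29.9 kcal/mol with zero-point energy: a correction of +1.9 kcal/mol. Every vibration keeps some energy even at absolute zero, its zero-point energy, and the correction is the change of that energy; no molecule is gained or lost here, so the correction reflects stiffer or softer vibrations, not more or fewer of them. For the 17,607 computed steps of whatever class in which one molecule becomes another, the largest with 26 non-hydrogen atoms, the corrections centre on a median of 0.0 kcal/mol, with four in five between -0.9 kcal/mol and +1.9 kcal/mol; where no class is known, the rule by the count of molecules adds nothing to the electronic reaction energy; keep a margin of 1.9 kcal/mol. For the 108 steps counted in this class alone the correction has a median of +1.9 kcal/mol and spans +1.1 kcal/mol to +2.8 kcal/mol in four cases of five; this step's own correction lies inside that range. With the class known, add 1.9 kcal/mol to a further step's electronic reaction energy to get the one with zero-point energy, with a margin of 0.9 kcal/mol (how far that range reaches from its median: at least four in five of the counted steps stay within that margin); both margins are on the correction between the two kinds of energy, neither on the level's own error. On this step the rule by the count of molecules adds nothing: -31.8 kcal/mol against -29.9 kcal/mol computed, 1.9 kcal/mol apart, inside the count's margin of 1.9 kcal/mol. The class's rule on this step: -31.8 kcal/mol plus 1.9 kcal/mol gives -29.9 kcal/mol, which is the computed value to the tenth; on this step the class's rule is the closer of the two.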